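Which bonds have to be made and which broken, by atom label, in `C1CCN(/[C:5](=[CH:3]/[CH:7]=[CH2:2])[CH:4]=[CH2:8])C1>>C1CCN([C:5]2=[CH:4][CH2:8][CH2:2][CH:7]=[CH:3]2)C1`, and what barrier does this step have? As drawn, from left to right, this step is a 6 pi electrocyclic ring closure. One bond has to be made, C2-C8, and none has to be broken; the other five bonds that change keep their two atoms and change order. The reactant `[CH2:2]=[CH:7]/[CH:3]=[C:5](\[CH:4]=[CH2:8])N1CCCC1` is an open chain of six carbons, running C2, C7, C3, C5, C4, C8. It has three double bonds, C2-C7, C3-C5 and C4-C8, joined by the single bonds C7-C3 and C5-C4. C2 and C8 are the two chain ends, each a methylene end with two hydrogens. C7, C3 and C4 each bear one hydrogen. C5 bears no hydrogen: it carries a pyrrolidine ring, a saturated ring of four carbons and one nitrogen, attached through that nitrogen. Across C3-C5 the drawing places C4 and C7 on the same side, with the nitrogen opposite C7. In the step, C2-C8 forms as a new bond and closes the ring. C2-C7 drops to a single bond, C3-C5 drops to a single bond and C4-C8 drops to a single bond. C7-C3 rises to a double bond and C5-C4 rises to a double bond. What is new in the product `[CH:7]1=[CH:3][C:5](N2CCCC2)=[CH:4][CH2:8][CH2:2]1` is a six-membered ring of carbon atoms, with C2 and C8 as two adjacent methylene groups and with C5, bearing the nitrogen, now a member of the C5-C4 double bond. The geometries come from B3LYP-D3(BJ)/def2-SVP; the barriers, electronic energies in the gas phase, count from the reactant at its lowest located minimum. Between B3LYP/def2-SVP and B3LYP-D3(BJ)/def2-SVP this step's barrier moves by -1.3 kcal/mol: from 26.6 kcal/mol to 25.3 kcal/mol. Over 171 steps of the class, computed alike, that change has a median of -1.5 kcal/mol; its middle eight tenths run from -3.3 kcal/mol to -1.0 kcal/mol: this step lies inside that span. The barrier at B3LYP/def2-SVP with the class's median added came within 1.8 kcal/mol of the barrier at B3LYP-D3(BJ)/def2-SVP in eight of ten or more of these steps: allow for as much on a next step of the class. For this step the sum is 25.1 kcal/mol and the barrier at B3LYP-D3(BJ)/def2-SVP 25.3 kcal/mol: 0.2 kcal/mol apart, within the allowance.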